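In `[NH:2]=[CH2:9].ON[NH:5][CH3:3]>>ON[NH:5][CH2:9][NH:2][CH3:3]`, C9-N5 and C3-N2 have to be made and C3-N5 has to be broken. The steps of one class all share one pattern of changing bonds between the same elements; in this step two carbon-nitrogen bonds form, a carbon-nitrogen bond breaks and a carbon-nitrogen double bond becomes a single bond; the members are steps that start from two molecules, taken from a public data set and computed anew. The sorting looks at the changing bonds and at which of them share an atom, at nothing beyond in the molecules; the members hold up to 10 non-hydrogen atoms. One reactant, `[CH2:9]=[NH:2]`, is the imine whose C9 carries two hydrogens and a double bond to N2, and whose N2 carries one hydrogen. The other reactant, `[CH3:3][NH:5]NO`, is an open chain of four non-hydrogen atoms. Its methyl carbon C3 is bonded to N5; N5 also carries one hydrogen and a bond to a further nitrogen, and that nitrogen, which has no label, carries one hydrogen and a hydroxyl group. The four reacting atoms are C9 and N2 of the imine and C3 and N5 of the chain, and at the saddle point they form a ring of four atoms. C9-N2 drops to a single bond in the same step in which C3-N5 breaks. The product, `[CH3:3][NH:2][CH2:9][NH:5]NO`, is an open chain whose new bonds are C9-N5 and C3-N2: C9 now bears two hydrogens and two single bonds to nitrogen, N2 bears one hydrogen and the methyl group, and N5 bears one hydrogen and the further nitrogen. The two barriers told here count from the separated molecules; in this class two molecules meet at the saddle point; all at B3LYP-D3(BJ)/def2-SVP, geometries and harmonic frequencies too, as ideal gases at 298.15 K and 1 atm each. A Gibbs free energy of activation adds to the electronic barrier the changes in zero-point energy, thermal enthalpy and, times minus the temperature, entropy. In free energy the barrier of this step reads 83.4 kcal/mol, in electronic energy 72.1 kcal/mol: they differ by the correction, +11.3 kcal/mol. Taken alone the entropy term amounts to +12.0 kcal/mol; joining two freely moving molecules into one unit at the saddle point trades translation and rotation for vibration. 102 steps counted for the class: a median correction of +13.9 kcal/mol, four in five between +12.0 kcal/mol and +15.1 kcal/mol; this step's correction lies under that range. With only the electronic barrier of a further step in hand: add 13.9 kcal/mol, keep 1.9 kcal/mol as margin; at least four of five counted steps lay inside. For this step the sum is 86.0 kcal/mol, the computed barrier 83.4 kcal/mol: a gap of 2.6 kcal/mol, outside the margin.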